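`CC(C)(C)[C:1]([CH+]/[CH:6]=[CH:3]/C)=[CH2:2]`

A tert-butyl group sits on C1 and a methyl group sits on C3 in the reaction `CC(C)(C)[C:1]([CH+]/[CH:6]=[CH:3]/C)=[CH2:2]>>CC(C)(C)[C+:1]1C=[CH:6][C@@H:3](C)[CH2:2]1`. As drawn, from left to right, this step is a 4 pi electrocyclic ring closure of a pentadienyl cation.

What is the reactant? The cation `[CH2:2]=[C:1]([CH+]/[CH:6]=[CH:3]/C)C(C)(C)C` is an open chain of five carbons with a branch at C1. Read from one end, the chain runs C2, C1, an unlabelled carbon with one hydrogen, C6, C3. The methyl group on C3 extends it beyond that end. The unlabelled carbon carries the formal positive charge as drawn.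

Where do the double bonds stand? One joins C2 to C1, and C2 is a methylene end with two hydrogens. The other joins C6 to C3, and it is drawn trans, with the charged carbon on C6 and the methyl group on C3 on opposite sides. C1 bears no hydrogen, while C6 and C3 bear one each.

Which bonds change? The two ends of the chain, C2 and C3, meet, and C2-C3 forms as the one new bond. C2-C1 drops to a single bond. C6-C3 drops to a single bond.

What is new in the product? The cation `C[C@@H:3]1[CH:6]=C[C+:1](C(C)(C)C)[CH2:2]1` holds a ring of five carbons, closed by the new bond. C3 is now a stereocentre, drawn as one configuration, bearing its hydrogen, its methyl group, C2 and C6. C2 is a ring methylene. The formal positive charge now stands on C1, next to the tert-butyl group, and the ring's double bond links C6 to the carbon that carried the charge in the reactant.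

Counted from the reactant at its lowest located minimum: electronic energies, gas phase, geometries from B3LYP-D3(BJ)/def2-SVP throughout. Between B3LYP-D3(BJ)/def2-SVP and ωB97M-V/def2-TZVP this step's barrier moves by -2.0 kcal/mol: from 7.8 kcal/mol to 5.8 kcal/mol. That move has a median of -2.1 kcal/mol in its class (87 steps computed alike) and runs from -4.3 kcal/mol to -0.3 kcal/mol in eight of ten: this step lies inside that span. For a next step of this class computed alike: add the class's median to the barrier at B3LYP-D3(BJ)/def2-SVP and allow for 2.2 kcal/mol: in eight of ten or more of these steps the sum lay that near the barrier at ωB97M-V/def2-TZVP. For this step the sum is 5.7 kcal/mol and the barrier at ωB97M-V/def2-TZVP 5.8 kcal/mol: 0.1 kcal/mol apart, within the allowance; with nothing added the two barriers lie 2.0 kcal/mol apart; this step is itself among the 87 steps counted.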